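What can be trusted before any calculation is the drawing. The bromo member is `C[C:7]1=[C:2](Br)[CH2:6][O:1][S@:3](=O)[CH2:8]1`: a six-membered ring that runs C2, C6, O1, S3, C8, C7 and back to C2, with a double bond between C7 and C2. C2 bears the bromine and C7 bears a methyl group. The other member is `COC(=O)[C:2]1=[C:7](C)[CH2:8][S@@:3](=O)[O:1][CH2:6]1`, the same ring with a methoxycarbonyl group on C2 where the bromine stood.

What must happen is drawn here for the bromo member: `C[C:7]1=[C:2](Br)[CH2:6][O:1][S@:3](=O)[CH2:8]1>>C[C:7]([C:2](Br)=[CH2:6])=[CH2:8].O=[S:3]=[O:1]`. Two bonds break, C8-S3 and C6-O1, and sulfur dioxide leaves a diene behind. In that diene C2-C6 and C8-C7 rise to double bonds, and C7-C2 drops to a single bond, while in the sulfur dioxide O1-S3 rises to a double bond. C2 itself neither gains nor loses a neighbour. It stands next to C6, an atom that loses its bond to O1.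

What would the group on C2 do? The forecaster expected positive charge to build up on the allylic fragment around C2. It reasoned that bromine would feed lone-pair density into that fragment. It reasoned that the methoxycarbonyl group would pull density away and destabilise the transition state. The forecaster expected the bromo member to have the lower barrier, and it guessed a figure for the gap.

The level is ωB97M-V/def2-TZVP//B3LYP-D3(BJ)/def2-SVP in the gas phase, the energies are given in electronic energy and a barrier is counted from the reactant at its lowest located minimum, unless something else is named. Now the order of the two barriers: the blind forecast that the bromo member would have the lower barrier does not hold: the barrier in electronic energy above the reactant at its lowest located minimum at ωB97M-V/def2-TZVP//B3LYP-D3(BJ)/def2-SVP in the gas phase for the methoxycarbonyl member, 20.9 kcal/mol, is lower than that for the bromo member, 25.5 kcal/mol. The size of the gap is a separate matter: the blind forecast of 1.5 kcal/mol for the gap by which the bromo member would lie below the other, both barriers taken in electronic energy above the reactant at its lowest located minimum at ωB97M-V/def2-TZVP//B3LYP-D3(BJ)/def2-SVP in the gas phase, came out 6.1 kcal/mol too large. Between the two members, the barrier in electronic energy above the reactant at its lowest located minimum at ωB97M-V/def2-TZVP//B3LYP-D3(BJ)/def2-SVP in the gas phase of the bromo member lies 4.6 kcal/mol above that of the methoxycarbonyl member. The pair has a second set of barriers, from the calculation that supplied the geometries: the barrier in electronic energy above the reactant at its lowest located minimum at B3LYP-D3(BJ)/def2-SVP in the gas phase for the bromo member, 21.7 kcal/mol, is higher than that for the methoxycarbonyl member, 17.4 kcal/mol.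

A barrier alone leaves open what happens at the saddle point. Each one has to be inspected, and one definition is needed before any bond is graded: by bond order is meant the Wiberg bond order in the IAO basis, at B3LYP-D3(BJ)/def2-SVP. The group sits on C2, and C6 is its neighbour. The bond to ask about next is C6-O1. The bromo member shows 2.24 Å for C8-S3 and 1.98 Å for C6-O1 at the transition state of the bromo member. The methoxycarbonyl member shows 2.33 Å for C8-S3 and 1.96 Å for C6-O1 at the transition state of the methoxycarbonyl member. What do these structures say of C6-O1 and of the progress of each breaking bond? The two members are about the same in the C6-O1 distance, the share of its change in bond order that C8-S3 has made and the share of its change in bond order that C6-O1 has made, all at the transition state.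

C8 is joined to C7, and C7 to C2. The remaining bond to ask about is C8-S3. C8-S3 at the transition state of the bromo member, 2.24 Å, is shorter than that bond at the transition state of the methoxycarbonyl member, 2.33 Å. How evenly do the two bonds go in the ester case? At the transition state of the methoxycarbonyl member, C8-S3 and C6-O1 are about equally far along. And where on the path do the saddle points stand? The transition state is central in both members.

Where does the step end? The reaction energy in electronic energy between the separate, relaxed molecules of the two sides at ωB97M-V/def2-TZVP//B3LYP-D3(BJ)/def2-SVP in the gas phase for the bromo member, 11.3 kcal/mol, is higher than that for the methoxycarbonyl member, 9.9 kcal/mol.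

And does the C8-S3 distance at the transition state go along with the barrier here?

In this pair the lower barrier in electronic energy above the reactant at its lowest located minimum at ωB97M-V/def2-TZVP//B3LYP-D3(BJ)/def2-SVP in the gas phase goes with the longer C8-S3 distance at the transition state.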